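`C[Se@@:2](=[O:1])[C@@:6](C)(C=O)[CH3:7]`

Which bonds does this step make and break, and between which named atoms? As drawn, Se2 carries a methyl group and the doubly bonded oxygen O1, and its third neighbour is C6; C6 carries a methyl group, an aldehyde group and the methyl carbon C7, which holds H7. The step as drawn is `C[Se@@:2](=[O:1])[C@@:6](C)(C=O)[CH3:7]>>C[Se:2][OH:1].C[C:6](C=O)=[CH2:7]`. As drawn, from left to right, this step is a selenoxide syn elimination. The reactant `C[Se@@](=O)C(C)(C)C=O` is one molecule, and the product side holds two. In one of them, `C[Se:2][OH:1]`, Se2 is bonded to a methyl group and to O1, and O1 bears the former H7. The other, `[CH2:7]=[C:6](C)C=O`, is an aldehyde in which C6 bears the aldehyde group and a methyl group and is joined to the methylene end C7. H7 passes from C7 to O1: H7-O1 is the new bond, and H7-C7 breaks. C6-Se2 breaks as well, which separates the two products. C7-C6 rises to a double bond, and Se2-O1 drops to a single bond. The geometries come from B3LYP-D3(BJ)/def2-SVP and stay the same at both levels; the comparison is of electronic energies in the gas phase; by reaction energy is meant the difference between the separate, relaxed molecules of the two sides. From B3LYP/def2-SVP to B3LYP-D3(BJ)/def2-SVP this step's reaction energy goes from -8.2 kcal/mol to 0.2 kcal/mol: the reaction energy shifts by +8.4 kcal/mol; so the reaction energy changes sign with the level. In this class, with 99 steps counted, the median shift is +8.2 kcal/mol and eight of ten fall between +6.4 kcal/mol and +11.7 kcal/mol; this step, one of those counted, lies inside that span. For a further step in this class, the class's rule gives its reaction energy at B3LYP-D3(BJ)/def2-SVP as the one at B3LYP/def2-SVP plus 8.2 kcal/mol, usually to within 3.5 kcal/mol (how far the span above reaches from its median); that margin is on the change of level alone. For this step the rule yields -8.2 kcal/mol plus 8.2 kcal/mol, that is 0.0 kcal/mol, where B3LYP-D3(BJ)/def2-SVP gives 0.2 kcal/mol, 0.2 kcal/mol away, inside the margin.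

How often such an estimate holds was counted on some computed cases of the class; for further cases it may hold less often.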